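Groups on the reacting atoms, as drawn in `C[Si](C)(C)[C:3](=[CH2:1])[CH-:9][N+:7](C)=[CH2:4]>>C[Si](C)(C)[C:3]1=[CH:9][N:7](C)[CH2:4][CH2:1]1`: a trimethylsilyl group on C3, a methyl group on N7, and hydrogens alone on the other three, two each on C1 and C4, one on C9. The step drawn here, read from left to right, is a 1,5-electrocyclisation of a C-vinyl azomethine ylide.

Now the reactant, along its open chain. C1 is a methylene end, doubly bonded to C3. C3 is joined by a single bond to C9, and C9 carries the formal negative charge. C9 is joined to N7, which carries the formal positive charge and is doubly bonded to C4, the second methylene end. The two charges cancel, leaving a neutral molecule with no ring. The five atoms C1, C3, C9, N7 and C4 make up the chain that closes, and the two methylene ends are the atoms that meet. The trimethylsilyl group and the methyl group stay on their atoms.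

One bond forms in the step: C4-C1, between those two ends. None breaks. C3-C1 drops to a single bond, N7-C4 drops to a single bond, and C9-C3 rises to a double bond. The product is a five-membered ring of N7, C9, C3, C1 and C4, with no formal charges left. C3 now bears the trimethylsilyl group and the ring double bond to C9, C9 keeps its one hydrogen, N7 is neutral with its methyl group, and C1 and C4 are ring methylenes bonded to each other.

Barriers from the reactant at its lowest located minimum, in electronic energy, in the gas phase, on geometries optimised at B3LYP-D3(BJ)/def2-SVP. 8.9 kcal/mol at M06-2X/def2-TZVP, 7.5 kcal/mol at ωB97M-V/def2-TZVP: this step's barrier moves by -1.4 kcal/mol between the two. Its class, 49 steps computed alike, has a median of -1.7 kcal/mol for that change, with eight of ten from -2.4 kcal/mol to -1.4 kcal/mol: this step lies at the upper edge of that span. Add the class's median to a barrier at M06-2X/def2-TZVP: in eight of ten or more of these steps the sum lay within 0.7 kcal/mol of the barrier at ωB97M-V/def2-TZVP; on a next step of the class allow for as much. For this step the sum is 7.2 kcal/mol and the barrier at ωB97M-V/def2-TZVP 7.5 kcal/mol: 0.3 kcal/mol apart, within the allowance; taken as it is, the barrier at M06-2X/def2-TZVP misses that at ωB97M-V/def2-TZVP by 1.4 kcal/mol; this step is one of the 49 steps counted.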